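The forecaster could see the drawn structures and the list of bonds that change, and it could see none of the calculation's numbers. On the page stands `CCO[C:5]1=[C:2](Cl)[CH2:1][S:4](=O)(=O)[CH2:7]1>>CCO[C:5]([C:2](Cl)=[CH2:1])=[CH2:7].O=[S:4]=O`. The step drawn here, read from left to right, is a cheletropic loss of sulfur dioxide from a 3-sulfolene to a diene.

The drawn ring has five atoms. The ethoxy group sits on C5 and the chlorine on C2, the two carbons of the ring double bond. C1 and C7 are methylene carbons, each joined to S4, and S4 carries two oxygens. Reading across the arrow, C1-S4 and C7-S4 break, C1-C2 rises to a double bond, C5-C7 rises to a double bond, and C2-C5 drops to a single bond. That leaves three questions for anyone holding only this drawing: how high is the climb, how long are the two breaking bonds at the top, and where on the path does the top lie?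

The forecaster reasoned that the cost would lie almost entirely in stretching the two carbon-sulfur bonds. It expected the growing diene and the sulfur dioxide fragment to pay some of that back. The ethoxy group on C5 should ease the building of the new C5-C7 double bond, and the chlorine on C2 should work slightly against the same conjugation. The forecaster judged that these two effects would largely cancel.

For the bonds, the forecaster pictured a transition state close to symmetric but uneven, given the two differently substituted ends. The bond to C7 should be somewhat further along because its neighbour carries the ethoxy group, and the bond to C1 should trail it slightly. Both bonds should lengthen by roughly the same amount from their resting values. The forecaster concluded that the transition state would be central, with bond breaking and diene formation both partly done.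

Now to the calculation. For everything that comes, energies are given in electronic energy at ωB97M-V/def2-TZVP//B3LYP-D3(BJ)/def2-SVP in the gas phase, unless something else is named, and a barrier is counted from the minimum at the reactant end of the path. The loss of sulfur dioxide from this ring comes with a 32.3 kcal/mol barrier in electronic energy above the minimum at the reactant end of the path at ωB97M-V/def2-TZVP//B3LYP-D3(BJ)/def2-SVP in the gas phase. The blind forecast of 33.0 kcal/mol for the barrier in electronic energy above the minimum at the reactant end of the path at ωB97M-V/def2-TZVP//B3LYP-D3(BJ)/def2-SVP in the gas phase was 0.7 kcal/mol too high, which counts as a hit. The step as a whole carries a reaction energy in electronic energy between the minima at the two ends of the path at ωB97M-V/def2-TZVP//B3LYP-D3(BJ)/def2-SVP in the gas phase that comes to 11.2 kcal/mol.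

Next come the two bonds that break. Taking C1-S4 on its own, the calculation has a C1-S4 distance of 1.84 Å at the reactant end of the path and a C1-S4 distance of 2.41 Å at the transition state. The forecast of 2.30 Å for C1-S4 was 0.11 Å too short, which counts as a hit. For C7-S4 the optimised structures show a C7-S4 distance of 1.83 Å at the reactant end of the path and a C7-S4 distance of 2.06 Å at the transition state. The forecast of 2.38 Å for C7-S4 was 0.32 Å too long.

Distances alone leave the electrons out of the account, so the bonding comes next. By bond order is meant the Wiberg bond order in the IAO basis, by charge the IAO charge, at B3LYP-D3(BJ)/def2-SVP. Of the two carbon-sulfur bonds, the bond order of C7-S4 at the transition state, 0.52, is larger than that of C1-S4, 0.31. The carbon chain at the same point has a C1-C2 bond order of 1.39 at the transition state, a C5-C7 bond order of 1.19 and a C2-C5 bond order of 1.37. The sulfur atom shows a charge of 1.93 e on S4 at the reactant end of the path and a charge of 1.55 e on S4 at the transition state.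

The motion over the top is the remaining thing to look at. The computed structure there has a single imaginary frequency of 283i cm-1, and along the path the bonds change in one stage. C1-S4 makes up 69% of the stretching of the two breaking bonds in the imaginary mode, and C7-S4 makes up 31% of the stretching of the two breaking bonds in the imaginary mode. Measured along the way from ring to fragments, C1-S4 has covered 59% of the way to its product bond order at the transition state, and C7-S4 has covered 34% of the way to its product bond order. The forecaster's guess that C7-S4 would lead slightly does not hold: C1-S4 is well ahead. On average the two breaking bonds stand at 46% of their change in bond order. As to the look of the whole structure, the blind forecast that the transition state would be central holds: this is a central transition state.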